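`COC(=O)C[N+:7](=[CH2:8])[O-:1].C/[CH:6]=[CH:9]\OC(F)(F)F`

Same in both reactions: the alkene partner `C/[CH:6]=[CH:9]\OC(F)(F)F`, with methyl on C6 and a trifluoromethoxy group on C9, and the three-atom unit C8, N7, O1 that adds across it. Two bonds form, C8-C6 and O1-C9, and a ring of five atoms closes through C8, C6, C9, O1 and N7. C6-C9 drops to a single bond, and C8-N7 drops to a single bond.

The one thing that differs is the group on N7. With (methoxycarbonyl)methyl there, the reaction is `COC(=O)C[N+:7](=[CH2:8])[O-:1].C/[CH:6]=[CH:9]\OC(F)(F)F>>COC(=O)C[N:7]1[CH2:8][C@@H:6](C)[C@@H:9](OC(F)(F)F)[O:1]1`. With phenyl there, it is `c1ccc([N+:7](=[CH2:8])[O-:1])cc1.C/[CH:6]=[CH:9]\OC(F)(F)F>>C[C@@H:6]1[CH2:8][N:7](c2ccccc2)[O:1][C@@H:9]1OC(F)(F)F`. The change sits on N7 itself. N7 forms no new bond; it stands next to C8 and next to O1, and each of those gains one. Open points for me: how high is the barrier with each group, and does the change on N7 show up at C8-C6, at O1-C9, or at both?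

Barriers come up now. What follows is electronic energy at ωB97M-V/def2-TZVP on geometries from B3LYP-D3(BJ)/def2-SVP in the gas phase, with each barrier counted from the separated molecules, wherever nothing else is named. In the calculation, from the phenyl member to the (methoxycarbonyl)methyl member the barrier in electronic energy above the separated molecules at ωB97M-V/def2-TZVP//B3LYP-D3(BJ)/def2-SVP in the gas phase goes up by 2.0 kcal/mol, from 11.2 kcal/mol to 13.2 kcal/mol.

Next, each transition state, one bond at a time. Each is endo, with the reacting atoms in a ring of five atoms. For how far the bonds have come, note that bond orders are Wiberg bond orders in the IAO basis, at B3LYP-D3(BJ)/def2-SVP. As for the position on the path, the transition state is early in both members.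

C8 is bonded to N7, so I start with C8-C6. The optimised structures show 2.17 Å for C8-C6 and 2.21 Å for O1-C9 at the transition state of the phenyl member, and 2.18 Å for C8-C6 and 2.15 Å for O1-C9 at the transition state of the (methoxycarbonyl)methyl member. Set side by side, the two members are about the same in the C8-C6 distance, the share of its change in bond order that C8-C6 has made and the share of its change in bond order that O1-C9 has made, all at the transition state.

O1 is bonded to N7 as well. How do the two O1-C9 distances compare? Here O1-C9 at the transition state of the (methoxycarbonyl)methyl member, 2.15 Å, is shorter than that bond at the transition state of the phenyl member, 2.21 Å.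

Then the far end of the step, where the ring is closed: `COC(=O)CN1C[C@@H](C)[C@@H](OC(F)(F)F)O1` in one member and `C[C@@H]1CN(c2ccccc2)O[C@@H]1OC(F)(F)F` in the other. At that end, the reaction energy in electronic energy between the separate, relaxed molecules of the two sides at ωB97M-V/def2-TZVP//B3LYP-D3(BJ)/def2-SVP in the gas phase for the phenyl member, -44.8 kcal/mol, is lower than that for the (methoxycarbonyl)methyl member, -43.5 kcal/mol.

Does the barrier go along with the O1-C9 distance at the transition state?

In this pair the lower barrier in electronic energy above the separated molecules at ωB97M-V/def2-TZVP//B3LYP-D3(BJ)/def2-SVP in the gas phase goes with the longer O1-C9 distance at the transition state.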